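The forecaster thought of the selenium atom beside the double bond before anything else. We write the whole step on the board: `N#Cc1cccc([N:3]=[N+:6]=[N-:9])c1.C[Se][CH:5]=[CH2:8]>>C[Se][C@@H:5]1[N:3](c2cccc(C#N)c2)[N:6]=[N:9][CH2:8]1`. The step drawn here, read from left to right, is a 1,3-dipolar cycloaddition of an azide to an alkene. Partner A is `N#Cc1cccc([N:3]=[N+:6]=[N-:9])c1`, which bears N3, N6 and N9, and partner B is `[CH2:8]=[CH:5][Se]C`, which bears C5 and C8.

Let us read the drawing together. N3 carries the aryl ring with its cyano group at the meta position, and N9 is the end nitrogen of the azide. C5 carries the selenium with its methyl group, and C8 is the methylene end of the double bond. In the product N3 is bonded to C5 and N9 to C8, so N3, N6, N9, C8 and C5 make a ring of five atoms. Two bonds form, N3-C5 and N9-C8.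

The forecaster reasoned that the selenium lone pair would donate into the double bond. It expected the filled pi orbital of partner B to feed the empty pi orbital of partner A. The forecaster inferred that this donation would make C8 the nucleophilic end of the alkene. It judged that N9 would be the electrophilic end of the azide. From these thoughts N9-C8 was expected to be the shorter contact at the saddle point. N3-C5 was expected to be distinctly longer. The forecaster assumed that selenium would stabilise positive character on C5. The forecaster judged that neither bond would be close to its final length. It expected only a modest bend in the azide at that point. The forecaster concluded that the transition state would be central. It reasoned that the meta cyano group would make partner A a better acceptor. The forecaster argued that this group and the electron-rich alkene would together bring the barrier down.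

Now we turn to the calculation. At the transition state the reacting atoms form a ring of five atoms. We begin at the nitrogen that bears the aryl ring, where the calculation has N3-C5 measuring 2.28 Å at the transition state. The forecast of 2.38 Å for N3-C5 turned out 0.10 Å too long, which counts as a hit. At the other end of the azide we find N9-C8 measuring 2.04 Å. The forecast of 2.05 Å for N9-C8 turned out 0.01 Å too long, which counts as a hit. The closed ring gives us the yardstick, with N3-C5 measuring 1.45 Å at the product end of the path and N9-C8 measuring 1.47 Å.

We note on the board that charges are IAO charges and bond orders are Wiberg bond orders in the IAO basis, at B3LYP-D3(BJ)/def2-SVP. How far have the two new bonds come? We write down N3-C5 with a bond order of 0.26 at the transition state and N9-C8 with a bond order of 0.43. Inside the partners we have N3-N6 with a bond order of 1.37, N6-N9 with a bond order of 2.06 and C5-C8 with a bond order of 1.51. N3-C5 stands at 26% of its change in bond order, and N9-C8 stands at 42% of its change in bond order. The two forming bonds have made 34% of their change in bond order on average. The blind forecast that the transition state would be central does not hold: the saddle point is early. The path runs in one stage, and along the path N9-C8 changes before N3-C5.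

What about the charge between the two molecules? Partner B has given up 0.15 e of charge at the transition state, and partner A has taken up 0.15 e of charge at the transition state. Which orbital pair stands closest? The gap from the HOMO of partner B to the LUMO of partner A at B3LYP-D3(BJ)/def2-SVP, 3.7 eV, is smaller than the gap from the HOMO of partner A to the LUMO of partner B at B3LYP-D3(BJ)/def2-SVP, 7.2 eV.

We turn to energies: unless something else is named, barriers are counted from the complex of the two partners and given in electronic energy with zero-point energy, in the gas phase, at M06-2X/def2-TZVP//B3LYP-D3(BJ)/def2-SVP. The cost of getting into shape goes on the board next: the electronic distortion energy of partner A at B3LYP-D3(BJ)/def2-SVP in the gas phase, 23.6 kcal/mol, is larger than that of partner B, 7.1 kcal/mol. Against that stands an electronic interaction energy of -18.9 kcal/mol between the two distorted partners at the transition state at B3LYP-D3(BJ)/def2-SVP in the gas phase. The 23.6 kcal/mol of electronic energy to distort partner A, the 7.1 kcal/mol of electronic energy to distort partner B and the electronic interaction energy of -18.9 kcal/mol between them add up to the barrier of 11.8 kcal/mol in electronic energy above the separated molecules at B3LYP-D3(BJ)/def2-SVP in the gas phase. For the step as a whole we note a reaction energy that comes to -20.7 kcal/mol in electronic energy with zero-point energy between the minima at the two ends of the path at M06-2X/def2-TZVP//B3LYP-D3(BJ)/def2-SVP in the gas phase. Our last entry is the height of the climb, and the calculation gives a barrier that comes to 27.2 kcal/mol in electronic energy with zero-point energy above the complex of the two partners at M06-2X/def2-TZVP//B3LYP-D3(BJ)/def2-SVP in the gas phase. The blind forecast of 15.5 kcal/mol for the barrier in electronic energy with zero-point energy above the complex of the two partners at M06-2X/def2-TZVP//B3LYP-D3(BJ)/def2-SVP in the gas phase turned out 11.7 kcal/mol too low.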